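`F[C:8]([CH:7]=[CH2:4])=[CH2:6].Brc1ccc(C[CH:5]=[O:9])cc1`

Fluorine sits on C8 of `F[C:8]([CH:7]=[CH2:4])=[CH2:6]`, an inner carbon of the diene, and C8 is bonded to the terminal methylene C6 and to C7, which carries one hydrogen and the other terminal methylene, C4. In `Brc1ccc(C[CH:5]=[O:9])cc1` the carbonyl carbon C5 bears one hydrogen and a methylene group that links it to a benzene ring with bromine para to that link; O9 is the carbonyl oxygen. The reaction as drawn joins these two molecules: `F[C:8]([CH:7]=[CH2:4])=[CH2:6].Brc1ccc(C[CH:5]=[O:9])cc1>>F[C:8]1=[CH:7][CH2:4][O:9][C@H:5](Cc2ccc(Br)cc2)[CH2:6]1`. The step drawn here, read from left to right, is a hetero-Diels-Alder reaction of a diene with a heterodienophile.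

Two bonds form, C6-C5 and C4-O9, and the product holds a ring of six atoms, with fluorine on C8. C8-C7 rises to a double bond. C6-C8 and C7-C4 drop to single bonds, and C5-O9 drops to a single bond.

The saddle point of this step has an endo shape, and there the reacting atoms form a ring of six atoms. It and the minima on both sides were optimised at B3LYP-D3(BJ)/def2-SVP; every other level is a single point on those structures. How high does the saddle point lie above the separated molecules, and how far does that number differ from level to level? What energy separates the two sides of the reaction at each level?

Here the level is B3LYP-D3(BJ)/def2-SVP in the gas phase, energies are told in electronic energy and a barrier is measured from the separated molecules, save where something else is named. For the saddle point, the calculation finds a barrier of 16.0 kcal/mol at B3LYP-D3(BJ)/def2-SVP in the gas phase, in electronic energy, above the separated molecules. With the functional of the optimisation kept and the basis set exchanged, a single point gives a barrier of 14.9 kcal/mol at B3LYP-D3(BJ)/6-31G(d)//B3LYP-D3(BJ)/def2-SVP in the gas phase, in electronic energy, above the separated molecules. A second exchange of basis set gives a barrier of 21.0 kcal/mol at B3LYP-D3(BJ)/def2-TZVP//B3LYP-D3(BJ)/def2-SVP in the gas phase, in electronic energy, above the separated molecules. Another functional on that last basis set gives a barrier of 22.6 kcal/mol at ωB97M-V/def2-TZVP//B3LYP-D3(BJ)/def2-SVP in the gas phase, in electronic energy, above the separated molecules.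

Now the two sides of the reaction. For the whole step, the optimised minima have a reaction energy of -28.4 kcal/mol at B3LYP-D3(BJ)/def2-SVP in the gas phase, in electronic energy, between the separate, relaxed molecules of the two sides. The first single point gives a reaction energy of -28.5 kcal/mol at B3LYP-D3(BJ)/6-31G(d)//B3LYP-D3(BJ)/def2-SVP in the gas phase, in electronic energy, between the separate, relaxed molecules of the two sides. The second gives a reaction energy of -21.9 kcal/mol at B3LYP-D3(BJ)/def2-TZVP//B3LYP-D3(BJ)/def2-SVP in the gas phase, in electronic energy, between the separate, relaxed molecules of the two sides. The third gives a reaction energy of -29.1 kcal/mol at ωB97M-V/def2-TZVP//B3LYP-D3(BJ)/def2-SVP in the gas phase, in electronic energy, between the separate, relaxed molecules of the two sides.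

Each single-point barrier now stands against the level of the geometry, in the same order. First, in electronic energy in the gas phase, the change from B3LYP-D3(BJ)/def2-SVP to B3LYP-D3(BJ)/6-31G(d)//B3LYP-D3(BJ)/def2-SVP lowers the barrier, counted from the separated molecules, by 1.1 kcal/mol. Next, in electronic energy in the gas phase, the change from B3LYP-D3(BJ)/def2-SVP to B3LYP-D3(BJ)/def2-TZVP//B3LYP-D3(BJ)/def2-SVP raises the barrier, counted from the separated molecules, by 5.0 kcal/mol. Finally, in electronic energy in the gas phase, the change from B3LYP-D3(BJ)/def2-SVP to ωB97M-V/def2-TZVP//B3LYP-D3(BJ)/def2-SVP raises the barrier, counted from the separated molecules, by 6.6 kcal/mol.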